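`CO[C:1]1=[C:8](C=O)[CH2:6][S:2](=O)(=O)[CH2:5]1`

The bonds to watch are C6-S2 and C5-S2 in `CO[C:1]1=[C:8](C=O)[CH2:6][S:2](=O)(=O)[CH2:5]1>>CO[C:1]([C:8](C=O)=[CH2:6])=[CH2:5].O=[S:2]=O`. The step drawn here, read from left to right, is a cheletropic loss of sulfur dioxide from a 3-sulfolene to a diene. On the left sits a five-membered ring of one sulfur and four carbons. The sulfur, S2, is a sulfone centre with two oxygens on it, and its two ring neighbours are the methylene carbons C5 and C6, each with two hydrogens. C1 and C8 make up the rest of the ring and share its carbon-carbon double bond. C1 carries a methoxy group and is bonded to C5; C8 carries a formyl group and is bonded to C6. On the right there are two separate molecules: the open-chain diene `[CH2:6]=[C:8](C=O)[C:1](=[CH2:5])OC` and sulfur dioxide, `O=[S:2]=O`, which is S2 with its two oxygens. C6-S2 and C5-S2 are both gone on that side. No new bond joins two atoms that were unbonded on the left. Instead, C6-C8 rises to a double bond, C1-C5 rises to a double bond, and C8-C1 drops to a single bond. C5 and C6 are now the two methylene ends of the diene, and C1 and C8 are its inner carbons. All energies are electronic energies in the gas phase; reaction energies are differences between the separate, relaxed molecules of the two sides; the geometries come from B3LYP-D3(BJ)/def2-SVP and stay the same at both levels. The reaction energy of this step is 7.1 kcal/mol at B3LYP-D3(BJ)/def2-SVP, 16.5 kcal/mol at ωB97M-V/def2-TZVP, a shift of +9.4 kcal/mol. In this class, with 493 steps counted, the same change of level shifts the reaction energy by +8.8 kcal/mol in the median, by +7.6 kcal/mol to +10.1 kcal/mol in eight of ten; this step, one of those counted, lies inside that span. With a further step of this class in hand, the class's rule gives that step's reaction energy at ωB97M-V/def2-TZVP as the one at B3LYP-D3(BJ)/def2-SVP plus 8.8 kcal/mol, with a margin of 1.3 kcal/mol (how far that span reaches from its median); the margin is on the shift between the two levels alone, not on how accurate either level is. For this step the rule yields 7.1 kcal/mol plus 8.8 kcal/mol, that is 15.9 kcal/mol, against 16.5 kcal/mol at ωB97M-V/def2-TZVP; the difference, 0.6 kcal/mol, is inside the margin.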